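`CCOC(=O)/[C:4](C)=[S+:6]/[O-:3].FC(F)(F)[C:9]#[CH:8]`

As a synthetic chemist I start with what hangs on the reacting atoms. C4 carries a methyl group and an ethyl ester, and it is double-bonded to S6. The ester carbonyl carbon stands right next to C4. S6 carries O3, with the formal plus charge on sulfur and the formal minus charge on oxygen. The other partner is a terminal alkyne: C9 carries the trifluoromethyl group and C8 carries a hydrogen. Drawn out with labels, the reaction is `CCOC(=O)/[C:4](C)=[S+:6]/[O-:3].FC(F)(F)[C:9]#[CH:8]>>CCOC(=O)[C@:4]1(C)[S:6][O:3][CH:8]=[C:9]1C(F)(F)F`. The step drawn here, read from left to right, is a 1,3-dipolar cycloaddition of a sulfine (a thiocarbonyl oxide) to an alkyne. This sulfine has two forms, and this step starts from the one with the larger group on carbon across from the oxygen; its barrier and reaction energy count from that form alone.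

Now the bookkeeping, read from the two sides of the arrow. C4-C9 forms, and O3-C8 forms. C4-S6 drops to a single bond, and C9-C8 drops to a double bond. The product is a five-membered ring of sulfur, oxygen and three carbons. The carbon with the trifluoromethyl group ends up joined to the carbon with the ester and the methyl group, and the carbon with the hydrogen ends up joined to oxygen. C4 keeps its methyl and its ester in the ring.

Here the level is B3LYP-D3(BJ)/def2-SVP in the gas phase, energies are told in electronic energy and a barrier is measured from the complex of the two partners, save where something else is named. Charges are IAO charges and bond orders are Wiberg bond orders in the IAO basis. The path runs in one stage. Take the two pairs of atoms that have to meet, C4-C9 and O3-C8: 25% of the way along the stretch of the path in which the bonds change, the electronic energy at B3LYP-D3(BJ)/def2-SVP in the gas phase lies 17.2 kcal/mol above the complex of the two partners; C4-C9 measures 2.49 Å (bond order 0.15), O3-C8 measures 2.17 Å (0.21).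

How high is the top of this path? The calculation gives a barrier of 19.2 kcal/mol at B3LYP-D3(BJ)/def2-SVP in the gas phase, in electronic energy, above the complex of the two partners. Beside it stands a barrier of 26.7 kcal/mol at ωB97M-V/def2-TZVP//B3LYP-D3(BJ)/def2-SVP in the gas phase, in electronic energy, above the complex of the two partners. Where does the transition state lie? The transition state lies at 39% of the stretch of the path in which the bonds change. How far have the two forming bonds come there? The two forming bonds have made 30% of their change in bond order at the transition state, on average: by that measure (under 40% early, over 60% late) it is early; where it lies on the way, in per cent of the stretch, is another measure. At the transition state the reacting atoms form a ring of five atoms, and the shape is s-cis: the carbonyl oxygen of the ester on C4 stands on the same side of its bond to C4 as the double bond C4-S6.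

Back to C4-C9 and O3-C8, on the other side of the top: 97% of the way along the stretch of the path in which the bonds change, the electronic energy at B3LYP-D3(BJ)/def2-SVP in the gas phase lies 35.0 kcal/mol below the complex of the two partners; C4-C9 measures 1.71 Å (bond order 0.90), O3-C8 measures 1.38 Å (1.08). The path goes on beyond the point at 97% of that stretch: the energy there is still 21.5 kcal/mol above the minimum at the product end of the path. In the calculation the whole step has a reaction energy of -56.5 kcal/mol at B3LYP-D3(BJ)/def2-SVP in the gas phase, in electronic energy, between the minima at the two ends of the path. The def2-SVP basis is too small for the bonds of oxidised sulfur. With the geometries unchanged, a better level, ωB97M-V/def2-TZVP, gives this step a reaction energy of -49.6 kcal/mol.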